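What could the forecaster see? It saw the structures, the bonds that change, the level and the medium. It saw no number from the calculation. I begin from the same drawing, so I write it down before anything else: `c1c(oc(c1)/C=C1/[C:8](C)=[C:2](c2cc(F)ccc12)[CH2:3])CO.[CH:7](S(=O)(c1ccccc1)=O)=[CH2:1]>>S([CH:7][CH2:1][CH2:3][C:2]1c2cc(ccc2/C([C:8]=1C)=C\c1ccc(CO)o1)F)(=O)(c1ccccc1)=O`.

As drawn, the step is an addition of a carbon radical to an alkene that bears an acceptor group.

I read the substrate atom by atom. C3 is a methylene carbon on C2, and it carries the radical as drawn. C2 and C8 are ring carbons joined by a double bond. C8 bears a methyl group. C2 is also bonded to the fluorinated benzene ring. Across the ring, an exocyclic alkene links to a furan that carries a hydroxymethyl group.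

Now the partner. In the phenyl vinyl sulfone, C1 is the terminal methylene carbon of the vinyl group, and C7 bears the sulfonyl group. So I have one new bond, C3-C1. C1-C7 falls to a single bond. In the product, C7 is the radical carbon. C2-C3 is drawn single on both sides, and C8-C2 is drawn double on both sides. The drawing alone tells me nothing about those two.

Next I follow the forecaster's thinking. The forecaster reasoned that the spin on C3 was unusually well stabilised. It pictured that spin spread through C2 and C8, into the benzene ring and on toward the furan, but it was mistaken about the benzene ring: resonance carries the spin from C3 only to C8, the exocyclic CH and the furan. It argued that addition would give up all of that delocalisation. The forecaster judged the sulfonyl group a poor spin delocaliser. It expected a transition state later than for a simple alkyl radical. It also expected a barrier above those of reactive radicals. The forecaster reasoned that tightening the associated partners would add to the electronic barrier in free energy. For the forming bond, it reasoned that the stabilised radical would shift the geometry slightly later than for reactive radicals.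

That is the reasoning. Now I turn to the calculation.

The source of both geometries and energies is a neural network potential, OrbMol v2.

Gas-phase free energy (298 K and 1 atm, low modes treated after Grimme) is meant, measured from the partners' complex.

I take the balance of the step before its height. The step has a reaction energy that comes to -3.0 kcal/mol between the minima at either end.

How high is the climb? The calculation gives a barrier of 20.2 kcal/mol. A single arrangement and conformer of the partners was followed, and a lower one may exist.

The blind guess of 16.0 kcal/mol for the barrier turned out 4.2 kcal/mol too low.

Now the geometry, one bond at a time. What happens to the alkene of the sulfone? For C1-C7, I read a C1-C7 distance of 1.32 Å at the reactant end of the path, a C1-C7 distance of 1.37 Å at the transition state and a C1-C7 distance of 1.48 Å at the path's product end.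

Then the two bonds that the drawing left open. The methylene bond C2-C3 shows C2-C3 of length 1.35 Å at the path's reactant end, a C2-C3 distance of 1.42 Å at the saddle point and a C2-C3 distance of 1.49 Å at the product end.

The ring bond C8-C2 shows C8-C2 measuring 1.44 Å at the path's start, a C8-C2 distance of 1.37 Å at the saddle and a C8-C2 distance of 1.35 Å in the path's last minimum.

That leaves the new bond. The finished bond has C3-C1 at 1.54 Å at the product end.

The computed saddle point shows C3-C1 measuring 2.09 Å in the transition state.

The forecast of 2.22 Å for C3-C1 turned out 0.13 Å too long. The potential was fitted to ωB97M-V/def2-TZVPD.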